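I start with the molecule as drawn, `C[C:1](C)=[N:9]C[C:4](O)=[O:7]`. C1 carries two methyl groups and is double-bonded to N9. N9 is joined through a methylene group to C4. C4 is the carbon of the acid group: it bears a hydroxyl group and is double-bonded to O7. Two double bonds, then, held apart by one methylene carbon.

Now the product, `C[C:1]1(C)[O:7][C:4]2(O)C[N:9]21`. I compare bond by bond. C4-N9 forms. C1-O7 forms. That makes two new bonds in the same step. C1-N9 drops to a single bond. C4-O7 drops to a single bond. The hydroxyl group stays on C4, and the two methyl groups stay on C1.

I count the rings of the product. N9, the methylene carbon and C4 make a ring of three atoms. C1, O7, C4 and N9 make a ring of four atoms. The two rings share the bond C4-N9. The open chain has become a bicycle.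

What does the saddle point look like? The reacting atoms are C1, N9, C4 and O7, and at the saddle point they form a ring of four atoms. The two double bonds add across each other.

How high is the barrier of such a step? I need a convention before any number. I fix it now: what follows is electronic energy at B3LYP-D3(BJ)/def2-SVP in the gas phase wherever nothing else is named, with each barrier counted from the minimum at the reactant end of the path. The saddle point and the minima on both sides were optimised at that level, and every other level is a single point on those geometries.

At the geometry's own level, the step has a barrier of 63.5 kcal/mol in electronic energy above the minimum at the reactant end of the path at B3LYP-D3(BJ)/def2-SVP in the gas phase. Where does the product end lie? The calculation finds a 50.4 kcal/mol reaction energy in electronic energy between the minima at the two ends of the path at B3LYP-D3(BJ)/def2-SVP in the gas phase.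

What does the dispersion term do here? I take it away and get a barrier of 63.7 kcal/mol in electronic energy above the minimum at the reactant end of the path at B3LYP/def2-SVP//B3LYP-D3(BJ)/def2-SVP in the gas phase. Stated as a shift, at B3LYP-D3(BJ)/def2-SVP, in electronic energy, the D3(BJ) dispersion term moves the barrier, counted from the minimum at the reactant end of the path, by 0.1 kcal/mol, which counts as about the same. The reaction energy comes along as a 50.6 kcal/mol reaction energy in electronic energy between the minima at the two ends of the path at B3LYP/def2-SVP//B3LYP-D3(BJ)/def2-SVP in the gas phase.

Next name in the row, what does it give? A single point there yields a barrier of 62.0 kcal/mol in electronic energy above the minimum at the reactant end of the path at M06-2X/def2-TZVP//B3LYP-D3(BJ)/def2-SVP in the gas phase. Against the geometry's own level: set against B3LYP-D3(BJ)/def2-SVP, M06-2X/def2-TZVP//B3LYP-D3(BJ)/def2-SVP lowers the barrier, counted from the minimum at the reactant end of the path, by 1.6 kcal/mol, both in electronic energy in the gas phase. For the two ends of the path I note a 43.5 kcal/mol reaction energy in electronic energy between the minima at the two ends of the path at M06-2X/def2-TZVP//B3LYP-D3(BJ)/def2-SVP in the gas phase.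

One level is left. It returns a barrier of 60.3 kcal/mol in electronic energy above the minimum at the reactant end of the path at ωB97M-V/def2-TZVP//B3LYP-D3(BJ)/def2-SVP in the gas phase. For the two ends it has a 44.8 kcal/mol reaction energy in electronic energy between the minima at the two ends of the path at ωB97M-V/def2-TZVP//B3LYP-D3(BJ)/def2-SVP in the gas phase. I close with its shift: set against B3LYP-D3(BJ)/def2-SVP, ωB97M-V/def2-TZVP//B3LYP-D3(BJ)/def2-SVP lowers the barrier, counted from the minimum at the reactant end of the path, by 3.2 kcal/mol, both in electronic energy in the gas phase.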